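The exam question asks which bonds change in the step `O=[N+]([O-])c1ccc[c:6]([S@+:4]([CH2-:3])[CH2:2][CH3:9])c1>>O=[N+]([O-])c1ccc[c:6]([S:4][CH3:3])c1.[CH2:2]=[CH2:9]`, and how high its barrier is. The bond H9-C3 has to be made, and the bonds H9-C9 and C2-S4 have to be broken. The step drawn here, read from left to right, is an alpha',beta elimination of a free sulfonium ylide over five centres, the ylide carbon taking the beta hydrogen, giving an alkene and a sulfide. The reactant `[CH2-:3][S@+:4]([CH2:2][CH3:9])[c:6]1cccc([N+](=O)[O-])c1` is overall neutral, with a formal plus charge on S4 and a formal minus charge on C3, a methylene carbon bonded to S4. Besides C3, S4 carries an ethyl group through C2 and an aryl ring through C6, and it is drawn as a stereocentre. C9 is the methyl end of the ethyl group, and H9 is one of its three hydrogens. The aryl ring is a benzene ring with a nitro group meta to C6. H9 passes from C9 to C3, and C3 becomes a methyl carbon on sulfur. C2-S4 breaks in the same step, and C9-C2 rises to a double bond. One product is the aryl methyl sulfide `[CH3:3][S:4][c:6]1cccc([N+](=O)[O-])c1`, in which S4 bears two carbons, C3 and C6, and neither S4 nor C3 has a formal charge. The other product is ethene, `[CH2:2]=[CH2:9]`, built from C2 and C9. Barriers are told in electronic energy, at B3LYP-D3(BJ)/def2-SVP; no structure was relaxed in a solvent model: each such model acts on the gas-phase geometries as they are; barriers are heights above the reactant at its lowest located minimum. This step has a barrier of 12.6 kcal/mol in the gas phase and one of 13.5 kcal/mol in a conductor-like polarizable continuum model of acetonitrile: the change of medium shifts the barrier by +0.9 kcal/mol. In the class as counted, 62 steps, the same change of medium shifts the barrier by +1.2 kcal/mol in the median, and by +0.3 kcal/mol to +2.2 kcal/mol in eight of ten; this step, itself not counted, lies within that span. As for a further step of this class, to get the barrier in the conductor-like model of acetonitrile, add 1.2 kcal/mol to the one in the gas phase; the margin that goes with the estimate is 1.0 kcal/mol, the span's greatest distance from the median; the margin is on the shift alone, not on how true the continuum model is; more than half of the median shift is margin here (1.0 kcal/mol of 1.2 kcal/mol): the direction carries to a further step, the size much less so. Worked through for this step, 12.6 kcal/mol plus 1.2 kcal/mol equals 13.8 kcal/mol; the calculation in the conductor-like model of acetonitrile gives 13.5 kcal/mol, so that 0.3 kcal/mol lies between the two, inside the margin; had nothing been added, 0.9 kcal/mol would lie between the two. With the geometries unchanged, a better level, ωB97M-V/def2-TZVP, gives this step a gas-phase barrier of 20.9 kcal/mol.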